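Exam question: follow the step below from the reactant end of its path to the product end, and state its barrier and its reaction energy.

At the reactant end of the path the two partners stand as drawn: the azomethine ylide `C=C/[CH:4]=[N+:6](/C)[CH2-:9]` and the alkyne `c1coc([C:1]#[CH:2])n1`. The reaction, with labels on the reacting atoms, is `C=C/[CH:4]=[N+:6](/C)[CH2-:9].c1coc([C:1]#[CH:2])n1>>C=C[C@H:4]1[N:6](C)[CH2:9][C:1](c2ncco2)=[CH:2]1`.

As drawn, from left to right, this step is a 1,3-dipolar cycloaddition of an azomethine ylide to an alkyne.

In the ylide, three atoms form the reacting chain. C4 carries the vinyl group and one hydrogen, N6 carries the methyl group and the formal positive charge, and C9 is a methylene end with the formal negative charge. C4-N6 is drawn as a double bond. In the alkyne, C2 is the terminal carbon with its hydrogen, and C1 bears the oxazole ring.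

Two new bonds form: C4-C2 joins the vinyl-bearing carbon of the ylide to the terminal carbon of the alkyne, and C9-C1 joins the methylene end to the carbon that bears the oxazole ring. The product `C=C[C@@H:4]1[CH:2]=[C:1](c2ncco2)[CH2:9][N:6]1C` has a five-membered ring made of C4, N6, C9, C1 and C2, and it carries no formal charges. In that ring C4-N6 drops to a single bond, and C2-C1, a triple bond in the alkyne, is a double bond.

Unless the sentence names something else, read every energy as electronic energy at B3LYP-D3(BJ)/def2-SVP in the gas phase and every barrier as measured from the complex of the two partners. In the same way, bond orders are Wiberg bond orders in the IAO basis.

The two distances to watch are those of C4 to C2 and of C9 to C1. 25% into the stretch of the path in which the bonds change, the electronic energy at B3LYP-D3(BJ)/def2-SVP in the gas phase stands at 4.9 kcal/mol above the complex of the two partners; C4-C2 is 2.39 Å long (bond order 0.22), C9-C1 is 2.53 Å long (0.17).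

Where does the transition state lie? 28% of the stretch of the path in which the bonds change lies before the transition state.

How far have the new bonds come at that saddle point? The two forming bonds have made 20% of their change in bond order at the transition state, on average: by that measure (under 40% early, over 60% late) it is early; where it lies on the way, in per cent of the stretch, is another measure.

How high is the barrier? The calculation finds a 5.0 kcal/mol barrier at B3LYP-D3(BJ)/def2-SVP in the gas phase, in electronic energy, above the complex of the two partners, and beside it stands a 4.5 kcal/mol barrier at ωB97M-V/def2-TZVP//B3LYP-D3(BJ)/def2-SVP in the gas phase, in electronic energy, above the complex of the two partners.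

The path has a single stage.

On the descent, the atoms to look at are again C4 with C2 and C9 with C1. 76% into the stretch of the path in which the bonds change, the electronic energy at B3LYP-D3(BJ)/def2-SVP in the gas phase stands at 30.5 kcal/mol below the complex of the two partners; C4-C2 is 1.77 Å long (bond order 0.84), C9-C1 is 1.87 Å long (0.77).

At 76% of that stretch the path is not yet at its end: the energy there lies 43.0 kcal/mol above the minimum at the product end of the path.

The step as a whole has a reaction energy of -73.5 kcal/mol at B3LYP-D3(BJ)/def2-SVP in the gas phase, in electronic energy, between the minima at the two ends of the path.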